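What does it cost an aryl radical to close a ring onto its own allyl group? The drawing comes first: `c1cc(N(C(/C(C#N)=C/c2cc([N+]([O-])=O)c(O)c([c:8]2)OC[CH:9]=[CH2:5])=O)c2ccccc2)ccc1>>c1(N(C(=O)/C(C#N)=C/c2cc([N+](=O)[O-])c(O)c3OC[CH:9][CH2:5][c:8]32)c2ccccc2)ccccc1`.

What happens here is a closure of a six-membered ring by an aryl radical onto an allyl group.

The radical carbon C8 belongs to the benzene ring and lies between two substituted ring carbons. One of them carries the allyloxy group. The other carries an alkene side chain with a cyano group and an amide bearing two phenyl rings. Next to the allyloxy carbon stands a hydroxyl group, and next to that a nitro group. In the allyl group, the oxygen is bound to a methylene, the methylene to C9, and C9 is double-bonded to the terminal carbon C5.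

What has to change? C5-C8 forms, and it is the one new bond. No drawn bond breaks. C5-C9 turns into a single bond, and in the product the unpaired electron sits on C9, inside the new ring.

At the saddle point, how long is the forming bond, and how much has the double bond stretched? The calculation yields C5-C8 measuring 2.31 Å at the transition state and C5-C9 measuring 1.35 Å at the transition state. For comparison, the allyl double bond shows C5-C9 measuring 1.32 Å at the start of the path. The new ring carries a C5-C8 length of 1.51 Å at the path's product end and C5-C9 measuring 1.48 Å at the path's end.

Now the energies. The origin of both geometries and energies is OrbMol v2 (a neural network potential). As for the conventions, the scale is gas-phase free energy (Grimme's treatment of low modes, 298 K, 1 atm), from the reactant-side minimum.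

How high is the climb to that transition state? The ring closure faces a barrier that comes to 6.0 kcal/mol. The barrier is that of one initial conformer.

And what is the balance between reactant and product? The calculation puts the step at a -37.4 kcal/mol reaction energy between the path's two minima. The potential was trained to match ωB97M-V with def2-TZVPD.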